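Start with what the drawing shows at the reacting atoms of `[Cl:7][C:9][Cl:4].CC(C)(c1cccc(C(F)(F)F)c1)[C:5]#[CH:3]>>CC(C)(c1cccc(C(F)(F)F)c1)[C:5]1=[CH:3][C@@:9]1([Cl:7])[Cl:4]`. C9 bears two chlorines, Cl7 and Cl4, and nothing else. C3 is the open end of an alkyne and bears one hydrogen. C5, the other alkyne carbon, bears a carbon that carries two methyl groups and an aryl ring, and that ring has a trifluoromethyl group meta to the point of attachment.

As drawn, from left to right, this step is an addition of a singlet carbene to an alkyne (a cyclopropene forms).

Two molecules stand on the left side. The first is dichlorocarbene, `Cl[C]Cl`, whose carbon has just two bonds in the drawing. The second is a terminal alkyne, `C#CC(C)(C)c1cccc(C(F)(F)F)c1`. One molecule stands on the right side, `CC(C)(C1=CC1(Cl)Cl)c1cccc(C(F)(F)F)c1`, and every atom of the two starting molecules ends up in it, with nothing split off. Its three-membered ring is all carbon and holds one double bond, and both chlorines are on the same ring carbon.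

C9-C3 and C9-C5 are the new bonds, and C9 has four bonds on the product side. No bond breaks as drawn, and no atom leaves its partner. C3-C5 is a triple bond on the left and a double bond on the right. C3 and C5 are the two ends of that ring double bond, one with a hydrogen and the other with the side chain, so the two ends differ.

A reaction energy is the difference between the separate, relaxed molecules of the two sides; the two levels differ in how the energy is computed, not in the structures: the geometries are those of B3LYP-D3(BJ)/def2-SVP; all energies are electronic energies in the gas phase. This step's reaction energy reads -74.1 kcal/mol at B3LYP-D3(BJ)/def2-SVP and -65.0 kcal/mol at B3LYP-D3(BJ)/def2-TZVP: a shift of +9.1 kcal/mol. In this class, with 239 steps counted, the same change of level shifts the reaction energy by +8.1 kcal/mol in the median, by +6.8 kcal/mol to +9.2 kcal/mol in eight of ten; this step, one of those counted, lies inside that span. On a further step of the class, the class's rule gives that step's reaction energy at B3LYP-D3(BJ)/def2-TZVP as the one at B3LYP-D3(BJ)/def2-SVP plus 8.1 kcal/mol, usually to within 1.3 kcal/mol, that span's farthest reach from its median; what the margin covers is the shift's spread among the counted steps, not the error of either level. This step by the rule: -74.1 kcal/mol plus 8.1 kcal/mol comes to -66.0 kcal/mol; at B3LYP-D3(BJ)/def2-TZVP the calculation gives -65.0 kcal/mol; the two values lie 1.0 kcal/mol apart, inside the margin.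

How often such an estimate holds was counted on some computed cases of the class; for further cases it may hold less often.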